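What could the forecaster see? Only the drawn structures, the bonds that change and what was asked. The reactant `C[C-:7]1[N+:9](=[CH2:2])[CH2:8][C@H:4](N)[CH2:3]1` is a five-membered ring. C7 carries a methyl group and a formal negative charge, N9 a formal positive charge and the exocyclic methylene C2, and C4 an amino group. The products are `C[C:7]([N:9]=[CH2:2])=[CH2:3]` and `N[CH:4]=[CH2:8]`. No energy and no distance of the saddle point was shown to it.

What must change between the two drawings? C3-C4 breaks and N9-C8 breaks. C7-C3 rises to a double bond, and C4-C8 rises to a double bond. Both formal charges are absent in the products.

How did the forecast arrive at a barrier? The forecaster reasoned that a charge-separated reactant going to two neutral molecules should leave the energy change fairly balanced. It reasoned that the orbital on C7 would overlap poorly with C3-C4 inside the ring, so that the barrier should be set accordingly.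

How did it arrive at the two lengths? The forecaster argued that the amino group on C4 would support positive character growing there as C3-C4 stretches. It thought that the cationic nitrogen could leave readily, but that C8 would have no such support beside it. C3-C4 was therefore expected to be the more stretched of the two.

Where did it expect the saddle point to lie? The forecaster judged that two clearly stretched bonds and a balanced energy change should mean a central transition state.

Bond orders (Wiberg, IAO basis) and IAO charges are ours, at B3LYP-D3(BJ)/def2-SVP on the geometries of the RGD1 data set. The saddle point and the energies are that set's own: electronic energies at B3LYP-D3/TZVP in the gas phase, each side as the set optimised it, each molecule on its own. The set assigned the saddle point to this reaction with a trained classifier, and it reports no path followed from it at a DFT level.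

What does C3-C4 look like at the saddle point? The optimised structure has a C3-C4 distance of 1.95 Å at the transition state. The forecast of 2.25 Å for C3-C4 is 0.30 Å longer than the calculated value.

And the bond to nitrogen? In the same structure there is an N9-C8 distance of 2.28 Å. On this distance, the forecast of 2.00 Å for N9-C8 is 0.28 Å shorter than the calculated value. The guess that C3-C4 would be the more stretched of the two does not hold: N9-C8 is stretched further.

How far have the two breaking bonds changed? Their bond orders answer: the bond order of C3-C4 at the transition state, 0.54, is larger than that of N9-C8, 0.29. As shares of the whole change, C3-C4 has made 45% of its change in bond order at the transition state, and N9-C8 has made 69% of its change in bond order. The mean of the two shares: the two breaking bonds have made 57% of their change in bond order on average. As to where the saddle point stands between the two sides, the blind forecast that the transition state would be central holds: the saddle point is central.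

What about the bonds that gain order? The calculation finds a bond order of 1.30 for C7-C3 at the transition state and a bond order of 1.35 for C4-C8.

How high are the energies? Between reactant and products stands a reaction energy that comes to 0.8 kcal/mol. The way back has a 39.2 kcal/mol reverse barrier above the separate products. The forward step has a barrier above the reactant that comes to 39.9 kcal/mol. The blind forecast of 31.0 kcal/mol for the barrier lies 8.9 kcal/mol under the calculated value.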